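`C[C:2](C)(/[CH:5]=[CH:9]/c1ncco1)[S:7][C:1]#[N:6]`

Two methyl groups sit on C2, which also holds the sulfur S7 of the thiocyanate group, and an oxazole ring sits on C9 at the other end of the alkene in `C[C:2](C)(/[CH:5]=[CH:9]/c1ncco1)[S:7][C:1]#[N:6]`. S7 is joined to C1, the carbon of the cyano group, and the nitrogen of that group is N6. The whole step is `C[C:2](C)(/[CH:5]=[CH:9]/c1ncco1)[S:7][C:1]#[N:6]>>C[C:2](C)=[CH:5][C@@H:9](c1ncco1)[N:6]=[C:1]=[S:7]`.

As drawn, N6-C9 forms and S7-C2 breaks. C2-C5 rises to a double bond, C5-C9 drops to a single bond, C1-N6 drops to a double bond and C1-S7 rises to a double bond. At the transition state the reacting atoms N6, C1, S7, C2, C5 and C9 form a ring of six atoms. As drawn, from left to right, this step is a [3,3]-sigmatropic rearrangement of an allylic cyanate or thiocyanate to an isocyanate or isothiocyanate.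

The forecaster reasoned that no strong charges would need to build up, and that the barrier should be a fairly ordinary one. The forecaster expected the tertiary carbon and the oxazole ring to bring it somewhat below that of an unsubstituted allylic thiocyanate. The forecaster argued that the bonding in an isothiocyanate should be stronger than in a thiocyanate, and that sulfur leaving a tertiary carbon should add driving force. Loss of oxazole conjugation was expected to trim that gain, and the step should stay moderately exothermic.

Now the height of the climb. Unless something else is named, barriers are counted from the reactant at its lowest located minimum and given in electronic energy, in the gas phase, at ωB97M-V/def2-TZVP//B3LYP-D3(BJ)/def2-SVP. The calculation finds a barrier that comes to 24.6 kcal/mol in electronic energy above the reactant at its lowest located minimum at ωB97M-V/def2-TZVP//B3LYP-D3(BJ)/def2-SVP in the gas phase. The blind forecast of 25.0 kcal/mol for the barrier in electronic energy above the reactant at its lowest located minimum at ωB97M-V/def2-TZVP//B3LYP-D3(BJ)/def2-SVP in the gas phase proved 0.4 kcal/mol too high, which counts as a hit.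

Zero-point energy is the energy that a molecule keeps in its vibrations even at absolute zero. With it included, the step has a barrier that comes to 23.9 kcal/mol in electronic energy with zero-point energy above the reactant at its lowest located minimum at ωB97M-V/def2-TZVP//B3LYP-D3(BJ)/def2-SVP in the gas phase. Enthalpy gives a barrier that comes to 23.7 kcal/mol in enthalpy above the reactant at its lowest located minimum at ωB97M-V/def2-TZVP//B3LYP-D3(BJ)/def2-SVP in the gas phase. Free energy comes next, with a barrier that comes to 24.3 kcal/mol in free energy (harmonic, 1 atm) above the reactant at its lowest located minimum at ωB97M-V/def2-TZVP//B3LYP-D3(BJ)/def2-SVP in the gas phase. Treating the low modes after Grimme brings a barrier that comes to 23.9 kcal/mol in free energy (low modes after Grimme, 1 atm) above the reactant at its lowest located minimum at ωB97M-V/def2-TZVP//B3LYP-D3(BJ)/def2-SVP in the gas phase. A change of standard state gives a barrier that comes to 24.3 kcal/mol in free energy (harmonic, 1 M) above the reactant at its lowest located minimum at ωB97M-V/def2-TZVP//B3LYP-D3(BJ)/def2-SVP in the gas phase. Both changes at once give a barrier that comes to 23.9 kcal/mol in free energy (low modes after Grimme, 1 M) above the reactant at its lowest located minimum at ωB97M-V/def2-TZVP//B3LYP-D3(BJ)/def2-SVP in the gas phase.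

Now the method, with the structures left untouched. Level after level on the same structures (the saddle point and the minima on both sides, from B3LYP-D3(BJ)/def2-SVP), the barrier in electronic energy above the reactant at its lowest located minimum in the gas phase reads 14.5 kcal/mol at B3LYP-D3(BJ)/def2-SVP, 14.7 kcal/mol at B3LYP/6-31G(d), 15.2 kcal/mol at B3LYP-D3(BJ)/def2-TZVP, 18.2 kcal/mol at PBE0-D3(BJ)/def2-SVP and 24.6 kcal/mol at ωB97M-V/def2-TZVP. Taken one at a time, with B3LYP-D3(BJ)/def2-SVP as the reference, B3LYP/6-31G(d)//B3LYP-D3(BJ)/def2-SVP moves the barrier, counted from the reactant at its lowest located minimum, by no more than 0.2 kcal/mol, in electronic energy in the gas phase: the two values count as about the same. Next, with B3LYP-D3(BJ)/def2-SVP as the reference, B3LYP-D3(BJ)/def2-TZVP//B3LYP-D3(BJ)/def2-SVP moves the barrier, counted from the reactant at its lowest located minimum, by no more than 0.7 kcal/mol, in electronic energy in the gas phase: the two values count as about the same. The third comparison is plain: with B3LYP-D3(BJ)/def2-SVP as the reference, PBE0-D3(BJ)/def2-SVP//B3LYP-D3(BJ)/def2-SVP gives a barrier, counted from the reactant at its lowest located minimum, that is 3.7 kcal/mol higher, in electronic energy in the gas phase.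

Last comes where the step leads. The path ends with a 1.1 kcal/mol reaction energy in electronic energy between the minima at the two ends of the path at ωB97M-V/def2-TZVP//B3LYP-D3(BJ)/def2-SVP in the gas phase. It also shows a -4.5 kcal/mol reaction energy in electronic energy between the minima at the two ends of the path at B3LYP-D3(BJ)/def2-SVP in the gas phase. The two separate species have a 0.8 kcal/mol reaction energy in electronic energy between the reactant and the product, each at its lowest located minimum at ωB97M-V/def2-TZVP//B3LYP-D3(BJ)/def2-SVP in the gas phase. The blind forecast of -10.0 kcal/mol for the reaction energy in electronic energy between the reactant and the product, each at its lowest located minimum at ωB97M-V/def2-TZVP//B3LYP-D3(BJ)/def2-SVP in the gas phase proved 10.8 kcal/mol too low.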